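Nothing is taken on trust here, so the drawing comes first: `COc1cccc([C:8]#[N+:7][O-:6])c1.C[C:1]#[C:3]Br>>COc1cccc(-[c:8]2[n:7][o:6][c:3](Br)[c:1]2C)c1`. Read what sits on the reacting atoms. C8 carries a benzene ring, and that ring bears a methoxy group in the meta position. C8 is triply bonded to N7, which holds a formal positive charge, and N7 is joined to O6, which holds a formal negative charge. Nothing else sits on N7 or O6. In the other partner, C1 and C3 are joined by a triple bond; C1 carries a methyl group and C3 carries a bromine atom. The drawing pairs the ends in one way: the carbon with the methyl group meets the carbon with the aryl ring, and the carbon with the bromine meets the oxygen. Two bonds form, C8-C1 and O6-C3. Walk round the new ring by its labels: C8 to N7, N7 to O6, O6 to C3, C3 to C1, C1 back to C8. The product keeps the methyl group on C1, the bromine on C3 and the benzene ring on C8, and the drawing shows neither triple bond on the right.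

The step drawn here, read from left to right, is a 1,3-dipolar cycloaddition of a nitrile oxide to an alkyne. Unless the sentence names something else, read every energy as electronic energy at B3LYP-D3(BJ)/def2-SVP in the gas phase and every barrier as measured from the complex of the two partners. The bond orders are of Wiberg's kind, in the IAO basis and the charges are IAO charges. The two bonds to watch are C8-C1 and O6-C3. How far apart are C8 and C1, and how far O6 and C3? At 2% of the stretch of the path in which the bonds change, the electronic energy at B3LYP-D3(BJ)/def2-SVP in the gas phase is 16.8 kcal/mol above the complex of the two partners, with C8-C1 at 2.54 Å (bond order 0.07), O6-C3 at 2.50 Å (0.07).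

Where, then, does the transition state lie? The transition state is reached at 25% of the stretch of the path in which the bonds change. How high is it? The calculation finds a barrier of 21.6 kcal/mol in electronic energy above the complex of the two partners at B3LYP-D3(BJ)/def2-SVP in the gas phase. A second calculation gives a barrier of 23.3 kcal/mol in electronic energy above the complex of the two partners at ωB97M-V/def2-TZVP//B3LYP-D3(BJ)/def2-SVP in the gas phase. And how much of their change in bond order have C8-C1 and O6-C3 made there? The two forming bonds have made 19% of their change in bond order at the transition state, on average: by that measure (under 40% early, over 60% late) it is early; where it lies on the way, in per cent of the stretch, is another measure. The path runs in one stage.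

What has become of C8-C1 and O6-C3 on the far side of the transition state? At 52% of the stretch of the path in which the bonds change, the electronic energy at B3LYP-D3(BJ)/def2-SVP in the gas phase is 8.5 kcal/mol above the complex of the two partners, with C8-C1 at 1.93 Å (bond order 0.65), O6-C3 at 2.03 Å (0.51). The path goes on beyond the point at 52% of that stretch: the energy there is still 81.5 kcal/mol above the minimum at the product end of the path. The step as a whole has a reaction energy of -73.0 kcal/mol in electronic energy between the minima at the two ends of the path at B3LYP-D3(BJ)/def2-SVP in the gas phase.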